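Look at `[CH:3]#[N+:9][CH2-:6]`. Its carbon C3 carries one hydrogen and is triple-bonded to the positively charged N9, and N9 also holds C6, a methylene end with a negative formal charge. Now look at `CCC(=O)/[CH:1]=[CH:7]\C`. There C1 and C7 share the double bond. C1 bears a carbonyl group, which in turn carries an ethyl group, and C7 bears a methyl group.

The two carbon ends of the one molecule, C3 and C6, can meet the two ends of the double bond in two ways. Path 2 is drawn as `[CH:3]#[N+:9][CH2-:6].CCC(=O)/[CH:1]=[CH:7]\C>>CCC(=O)[C@H:1]1[CH:3]=[N:9][CH2:6][C@H:7]1C`, with C3-C1 and C6-C7 as the new bonds. Path 1 is drawn as `[CH:3]#[N+:9][CH2-:6].CCC(=O)/[CH:1]=[CH:7]\C>>CCC(=O)[C@@H:1]1[CH2:6][N:9]=[CH:3][C@@H:7]1C`, with C3-C7 and C6-C1 as the new bonds. On both paths C1-C7 drops to a single bond.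

Each product as drawn holds a five-membered ring with one nitrogen in it. In both rings the carbon bearing the carbonyl group is bonded to the carbon bearing the methyl group, and C3 is double-bonded to N9. The two rings differ in the neighbour of C3: the carbon with the carbonyl group on path 2, the carbon with the methyl group on path 1.

Two questions are open. How far have the new bonds come at each transition state? And what barrier does each way of joining the molecules have? Both transition states have the s-cis shape: the oxygen of the carbonyl group on C1 stands on the same side of its bond to C1 as the double bond C1-C7.

Take path 2. The optimised saddle point shows lengths of 2.52 Å for C3-C1 and 2.35 Å for C6-C7 at the transition state of path 2. How far have these two bonds come? The bond orders are of Wiberg's kind, in the IAO basis, at B3LYP-D3(BJ)/def2-SVP. On that measure, C3-C1 has covered 18% of the way to its product bond order at the transition state of path 2, and C6-C7 has covered 29% of the way to its product bond order.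

Now path 1. Its saddle point shows lengths of 2.27 Å for C3-C7 and 2.73 Å for C6-C1 at the transition state of path 1. Here C3-C7 has covered 28% of the way to its product bond order, and C6-C1 has covered 15% of the way to its product bond order.

What barriers do the two saddle points have? Here the level is ωB97M-V/def2-TZVP//B3LYP-D3(BJ)/def2-SVP in the gas phase, energies are told in electronic energy and a barrier is measured from the separated molecules, save where something else is named. Going across the fork, from path 2 to path 1 the barrier in electronic energy above the separated molecules at ωB97M-V/def2-TZVP//B3LYP-D3(BJ)/def2-SVP in the gas phase goes down by 2.8 kcal/mol, from 5.2 kcal/mol to 2.4 kcal/mol. For the two ways of joining the molecules, path 1 is favoured over path 2, of the paths computed.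

What sets the two transition states apart? Inside each one the new bonds can be held against each other: C3-C1 at the transition state of path 2, 2.52 Å, is longer than C6-C7, 2.35 Å, and C3-C7 at the transition state of path 1, 2.27 Å, is shorter than C6-C1, 2.73 Å.

Where does each saddle point lie along its path? The transition state is early in both paths.

What about the two products? The reaction energy in electronic energy between the separate, relaxed molecules of the two sides at ωB97M-V/def2-TZVP//B3LYP-D3(BJ)/def2-SVP in the gas phase on path 1, -74.7 kcal/mol, is lower than that on path 2, -73.4 kcal/mol.

And what do the two barriers come to at the level of the geometries? The barrier in electronic energy above the separated molecules at B3LYP-D3(BJ)/def2-SVP in the gas phase on path 2, 2.7 kcal/mol, is higher than that on path 1, -0.4 kcal/mol.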